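`c1cc([C@H:2]2[CH:6]=[CH:7][CH2:5]2)co1`

Question: for the step drawn below, which bonds change between which labelled atoms, and what barrier does the calculation assign to it?

A furan ring sits on C2 of the reactant `c1cc([C@H:2]2[CH:6]=[CH:7][CH2:5]2)co1`, joined through a ring carbon that has no bond to the oxygen, and the product drawn from it is `c1cc(/[CH:2]=[CH:6]\[CH:7]=[CH2:5])co1`. The step drawn here, read from left to right, is an electrocyclic ring opening of a cyclobutene.

The four-membered ring of the reactant runs C2, C6, C7, C5. C2 is the one substituted carbon of that ring: it bears the furan ring and one hydrogen, and it is a stereocentre as drawn. C6 and C7 each bear one hydrogen and share the double bond of the ring. C5 is a methylene carbon, bonded to C2 and C7, and it carries its two hydrogens and no other group. The bond that breaks therefore has the furan-bearing carbon at one end and the methylene carbon at the other.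

One bond breaks: C2-C5, the single bond that closes the ring. No bond forms between atoms that are unbonded in the reactant. C2-C6 rises to a double bond, C7-C5 rises to a double bond, and C6-C7 drops to a single bond.

The four carbons now make an open chain with a methylene end at C5. C2 is no longer a stereocentre, and on its new double bond to C6 the furan ring and C7 stand on the same side, as drawn. The furan ring itself is drawn the same on both sides of the reaction.

B3LYP-D3(BJ)/def2-SVP, gas phase, for energies, geometries and harmonic frequencies alike; in this class one molecule passes through the saddle point, and both barriers count from the reactant at its lowest located minimum. The energy that vibrations keep at absolute zero, the zero-point energy, differs between starting point and saddle point: that difference is added. 35.5 kcal/mol in electronic energy, 33.6 kcal/mol with zero-point energy: a correction of -1.9 kcal/mol. 208 reactions counted for the class: a median correction of -1.8 kcal/mol, four in five between -2.1 kcal/mol and -1.6 kcal/mol. Among these reactions a correction of -1.8 kcal/mol brought the electronic barrier to the one with zero-point energy, within a margin of 0.3 kcal/mol, in at least four cases in five. Here: 33.7 kcal/mol with the median correction, 33.6 kcal/mol by the calculation: 0.1 kcal/mol apart, inside the margin.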